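Bonds to make and break in `FC(F)(F)c1cccc([C:3](=[O:9])[N-:6][N+:4]#[C:1]c2ccccc2)c1>>FC(F)(F)c1cccc(-[c:3]2[o:9][c:1](-c3ccccc3)[n:4][n:6]2)c1`: C1-O9 forms, and that is the one new bond, while nothing breaks outright. Three bonds that already exist change as drawn: C3-O9 drops to a single bond, N6-C3 rises to a double bond, and C1-N4 drops to a double bond.

Note to self: read the left side as a chain. O9 is the carbonyl oxygen on C3. C3 also carries the aryl ring, with the trifluoromethyl group meta to the point of attachment, and it is bonded to N6. N6 has the formal minus charge, N4 next to it has the formal plus, and N4 is triple-bonded to C1, which bears the plain phenyl ring. The chain runs O9, C3, N6, N4, C1: five atoms, with O9 at one end and C1 at the other. Joining those two ends closes a five-membered ring, so this step is a ring closure.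

The right side has that ring: C3, O9, C1, N4, N6 and back to C3, one oxygen and two adjacent nitrogens, with neither formal charge left. Bookkeeping of the drawing: the lone pair on N6 moves in to make the double bond to C3, the carbonyl pair moves out onto O9, O9 bonds to C1, and one pair of the triple bond moves onto N4. No bond in either outer ring changes as drawn.

The question for this note: how high is the saddle point between these two structures?

Each number in a solvent rests on single points at the gas-phase geometries, in electronic energy at B3LYP-D3(BJ)/def2-SVP, and is set against the gas phase; the barrier is counted from the minimum at the reactant end of the path; up to 0.5 kcal/mol counts as about the same. For this ring closure the calculation finds a barrier of 6.6 kcal/mol in the gas phase. In the conductor-like model acetonitrile raises the barrier by 1.8 kcal/mol and toluene raises it by 1.0 kcal/mol. Recall the two ends of the chain: O9 on the carbonyl carbon C3, and C1 on the phenyl ring. In SMD acetonitrile raises the barrier by 2.0 kcal/mol and toluene raises it by 1.6 kcal/mol. N6 and N4 stay bonded to each other on both sides of the reaction. Between the conductor-like model and SMD the barrier differs most for toluene: by 0.6 kcal/mol, SMD's being the higher. The charges are IAO charges. The labelled atoms are O9 and C3 of the carbonyl group, the two chain nitrogens N6 and N4, and C1, the carbon bearing the phenyl ring; at them C1-O9 forms, N6-C3 rises to a double bond, C1-N4 drops to a double bond and C3-O9 drops to a single bond. The labelled atoms bear about as much charge, whatever its sign, at the transition state as at the reactant end of the path. Of every 100 steps computed alike whose labelled atoms bear about as much charge, signs aside, at the transition state, acetonitrile in the conductor-like model lowers the barrier in 46, leaves it about the same in 36 and raises it in 18: this step is one of the 18 with the higher barrier; in SMD acetonitrile raises this step's barrier.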